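The fluoro member: `C[C@H:6]1[CH:8]=[C:7](F)[CH2:2][S:5]1(=O)=O>>C/[CH:6]=[CH:8]\[C:7](F)=[CH2:2].O=[S:5]=O`. The chloro member: `C[C@H:6]1[CH:8]=[C:7](Cl)[CH2:2][S:5]1(=O)=O>>C/[CH:6]=[CH:8]\[C:7](Cl)=[CH2:2].O=[S:5]=O`.

As drawn, from left to right, either reaction is a cheletropic loss of sulfur dioxide from a 3-sulfolene to a diene.

Same in both: a five-membered ring of one sulfur and four carbons, with two oxygens double-bonded to the sulfur, a methyl group on a stereocentre next to the sulfur, and one ring double bond. The labels match across the two reactions as well. The drawing has two bonds breaking, C6-S5 and C2-S5, and none forming. In the carbon chain left behind, C8-C7 drops to a single bond, C6-C8 rises to a double bond and C7-C2 rises to a double bond. One group differs: on C7, the fluoro member has a fluorine atom and the chloro member a chlorine atom. C7 is in neither breaking bond; it sits next to C2, one end of C2-S5. The products are sulfur dioxide, holding S5 and its two oxygens, and an open-chain diene with the methyl group on C6, the halogen on C7 and C2 as a terminal methylene.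

The kind of energy and the medium stay the same throughout: electronic energy, in the gas phase; two barriers that lie 1.0 kcal/mol or less apart count as too close to call; both levels use one set of geometries, optimised at B3LYP-D3(BJ)/def2-SVP; for either member a barrier is the height above the reactant at its lowest located minimum.

At B3LYP-D3(BJ)/def2-SVP, the fluoro member has a barrier of 21.6 kcal/mol and the chloro member one of 23.1 kcal/mol; between the two lies a gap of 1.5 kcal/mol, the fluoro member being the lower.

At ωB97M-V/def2-TZVP the barrier is 36.2 kcal/mol for the fluoro member and 37.9 kcal/mol for the chloro member; the gap is 1.7 kcal/mol, and the lower barrier is the fluoro member's.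

The barriers move by +14.6 kcal/mol for the fluoro member and by +14.8 kcal/mol for the chloro member between B3LYP-D3(BJ)/def2-SVP and ωB97M-V/def2-TZVP: the gap (the chloro member's barrier less the fluoro member's) goes from +1.5 kcal/mol to +1.7 kcal/mol and so moves by 0.2 kcal/mol.

Among 397 counted pairs that 293 reactions of the class form, the sizes of the moves have these medians: 13.9 kcal/mol for a barrier, 0.6 kcal/mol for a gap; for eight of ten gaps the move is 1.1 kcal/mol or less; counted over the 225 pairs whose gap is called at B3LYP-D3(BJ)/def2-SVP: the same order at ωB97M-V/def2-TZVP in 188, the other order in none, too close to call in 37; this pair is among those counted.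

Should a further pair of this class come up, the gap at B3LYP-D3(BJ)/def2-SVP stands for the gap at ωB97M-V/def2-TZVP, give or take 1.1 kcal/mol in eight cases of ten; the barriers themselves move at least twice as far: 13.9 kcal/mol in the median against 0.6 kcal/mol; these numbers are on the change of level alone, not on how true either level is.

For this pair the gap's move is 0.2 kcal/mol: within the 1.1 kcal/mol that covers eight cases of ten; the fluoro member has the lower barrier at B3LYP-D3(BJ)/def2-SVP and at ωB97M-V/def2-TZVP alike: the order holds.

How often such an estimate holds was counted on some computed cases of the class; for further cases it may hold less often.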